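Let us put the step on the board: `C[B:4](C)[O:5][C:2](C1OCCO1)=[CH2:9].[CH2:6]=[O:7]>>C[B:4](C)[O:7][CH2:6][CH2:9][C:2](C1OCCO1)=[O:5]`. We have two bonds to make, C9-C6 and B4-O7, and one to break, O5-B4. As drawn, from left to right, this step is an aldol addition of a boron enolate to an aldehyde over a ring of six in which boron passes from the enolate's oxygen to the aldehyde's. Partner A is `[CH2:9]=[C:2]([O:5][B:4](C)C)C1OCCO1`, which bears C2, B4, O5 and C9, and partner B is `[CH2:6]=[O:7]`, which bears C6 and O7.

Now we read the groups. C2 carries O5, the methylene end C9 and a ring of five atoms holding two oxygens, and B4 carries two methyl groups. C6 is the carbon of the other molecule, double-bonded to O7 and carrying two hydrogens. Across the step, C2-O5 rises to a double bond. C9-C2 drops to a single bond, and so does O7-C6. Boron and the two carbons are all part of one loop of atoms, which leaves us with open questions. What do the three bonds look like at the saddle point, and which partner gives electrons?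

At the transition state the reacting atoms form a ring of six, a chair. The optimised saddle point, with a single imaginary frequency of 85i cm-1, has lengths of 2.53 Å for C9-C6 and 1.63 Å for B4-O7 and 1.50 Å for O5-B4 at the transition state. For scale, the ends of the path carry O5-B4 at 1.38 Å at the reactant end of the path, B4-O7 at 1.37 Å at the product end of the path and C9-C6 at 1.54 Å.

The bond orders are of Wiberg's kind, in the IAO basis and the charges are IAO charges, at B3LYP-D3(BJ)/def2-SVP. How far has each bond come? C9-C6 has covered 19% of the way to its product bond order at the transition state, while B4-O7 has covered 48% of the way to its product bond order. O5-B4 has covered 28% of the way to its product bond order. At the transition state, C9-C6 is less advanced than B4-O7. And where does the saddle point lie between the two ends? On average the three forming and breaking bonds stand at 32% of their change in bond order at the transition state, and the saddle point is early.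

Now the electrons. Partner B has given up 0.18 e of charge at the transition state, and partner A has taken up 0.18 e of charge at the transition state.

We turn to energies. Here the level is ωB97M-V/def2-TZVP//B3LYP-D3(BJ)/def2-SVP in the gas phase, energies are told in electronic energy and a barrier is measured from the complex of the two partners, save where something else is named. What does it cost to bend each partner into shape? The bill comes to 30.8 kcal/mol of electronic energy to distort partner A into its transition-state shape at B3LYP-D3(BJ)/def2-SVP in the gas phase. For the other molecule it is 2.9 kcal/mol of electronic energy to distort partner B into its transition-state shape at B3LYP-D3(BJ)/def2-SVP in the gas phase. Next comes an electronic interaction energy of -37.8 kcal/mol between the two distorted partners at the transition state at B3LYP-D3(BJ)/def2-SVP in the gas phase.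

How high is the climb? The calculation gives a barrier that comes to 4.9 kcal/mol above the complex of the two partners, in electronic energy at ωB97M-V/def2-TZVP//B3LYP-D3(BJ)/def2-SVP in the gas phase. And where does the step end? It ends with a -26.0 kcal/mol reaction energy between the minima at the two ends of the path, in electronic energy at ωB97M-V/def2-TZVP//B3LYP-D3(BJ)/def2-SVP in the gas phase.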